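The forecaster could see the structures of the step and the bonds that change in it, along with the level and the medium. It could see no number from any calculation. The step as drawn is `O=[S@:5]1[CH2:4][CH:9]=[CH:6][C@@H:1](c2ccc(Br)cc2)[O:7]1>>O=[S:5]=[O:7].Brc1ccc(/[CH:1]=[CH:6]\[CH:9]=[CH2:4])cc1`.

What do the structures show? The reactant holds a ring of six atoms: S5, O7, C1, C6, C9 and C4. S5 bears a further oxygen outside the ring, C1 bears the para-bromophenyl group, and C4 is a methylene end. Across the arrow C4-S5 and C1-O7 break, C9-C6 drops to a single bond, and C4-C9 and C6-C1 rise to double bonds. O7-S5 rises to a double bond as well. What leaves is sulfur dioxide, and what stays behind is an aryl diene.

The step drawn here, read from left to right, is a retro-hetero-Diels-Alder loss of sulfur dioxide from a sultine to a diene.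

How high should the barrier be? The forecaster reasoned that a conjugated aryl diene and a very stable small gas molecule would supply a strong driving force. It reasoned that this force should hold the barrier down, and it guessed a figure for the height.

How long should the two breaking bonds be at the saddle point? The forecaster reasoned that the bromophenyl group on C1 would spread out the character developing at that benzylic carbon as C1-O7 stretched. The forecaster judged C1-O7 the stiffer bond, and it reasoned that such a bond would need a proportionally greater stretch to reach the saddle point. The forecaster thought C4-S5 long and soft from the outset. The forecaster guessed a distance for each bond from these considerations.

What should the transition state look like? The forecaster pictured the diene as only partly formed at that point, and it concluded that the transition state would be neither early nor late.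

Now the calculation, and the carbon-oxygen bond. The reactant comes with C1-O7 measuring 1.45 Å at the reactant end of the path, and the optimised saddle point has C1-O7 measuring 1.99 Å at the transition state. The forecast of 2.15 Å for C1-O7 is 0.16 Å longer than the calculated value.

The carbon-sulfur bond is next. Here the computed reactant has C4-S5 measuring 1.89 Å at the reactant end of the path, and the saddle point has C4-S5 measuring 2.26 Å at the transition state. The forecast of 2.35 Å for C4-S5 is 0.09 Å longer than the calculated value and counts as a hit.

What does it cost to reach that geometry? The level is ωB97X-D/def2-TZVP//B3LYP-D3(BJ)/def2-SVP in the gas phase and the energies are given in electronic energy, unless something else is named; a barrier is counted from the reactant at its lowest located minimum. This step's numbers are for its exo transition state. The calculation puts the step at a 26.0 kcal/mol barrier in electronic energy above the reactant at its lowest located minimum at ωB97X-D/def2-TZVP//B3LYP-D3(BJ)/def2-SVP in the gas phase. The blind forecast of 22.0 kcal/mol for the barrier in electronic energy above the reactant at its lowest located minimum at ωB97X-D/def2-TZVP//B3LYP-D3(BJ)/def2-SVP in the gas phase lies 4.0 kcal/mol under the calculated value.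

How far have the bonds come at the saddle point? Charges are IAO charges and bond orders are Wiberg bond orders in the IAO basis, at B3LYP-D3(BJ)/def2-SVP. The two breaking bonds stand at C4-S5 with a bond order of 0.44 at the transition state and C1-O7 with a bond order of 0.38. In terms of progress, C4-S5 has made 49% of its change in bond order, and C1-O7 has made 60% of its change in bond order. On average the two breaking bonds stand at 54% of their change in bond order, and the computed structure has a synchronicity of 0.90 at the transition state.

What of the carbon chain and the departing unit? Along the chain the saddle point carries C4-C9 with a bond order of 1.36 at the transition state, C6-C1 with a bond order of 1.32 and C9-C6 with a bond order of 1.50. The departing unit has O7-S5 with a bond order of 1.09.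

One question remains, the look of the saddle point on the path. The path runs in one stage. On its position, the blind forecast that the transition state would be central holds: the saddle point is central.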